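`N#Cc1cccc([C@H:7]2[CH2:4][CH:2]=[N:6]2)c1`

The bond that has to break is C4-C7. No new pair of atoms is joined: C4-C2 rises to a double bond, N6-C7 rises to a double bond, and C2-N6 drops to a single bond. The starting structure, `N#Cc1cccc([C@H]2CC=N2)c1`, has a ring of four atoms, and a benzene ring with a cyano group hangs on one of its carbons. With labels, `N#Cc1cccc([C@H:7]2[CH2:4][CH:2]=[N:6]2)c1` carries that benzene ring on C7, while C4 is the methylene carbon and C2 and N6 share the double bond. Once C4-C7 breaks, the ring is gone and an open chain remains, running from C7 through N6 and C2 to C4. No hydrogen moves. C4 ends as a terminal methylene group, and C7 keeps its hydrogen and its benzene ring.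

The list of changing bonds is the same on both paths from here; the paths go by the name of the imine that they make at N6-C7. The Z-imine path runs as `N#Cc1cccc([C@H:7]2[CH2:4][CH:2]=[N:6]2)c1>>N#Cc1cccc(/[CH:7]=[N:6]\[CH:2]=[CH2:4])c1` and ends at `C=C/N=C\c1cccc(C#N)c1`. The E-imine path runs as `N#Cc1cccc([C@H:7]2[CH2:4][CH:2]=[N:6]2)c1>>N#Cc1cccc(/[CH:7]=[N:6]/[CH:2]=[CH2:4])c1` and ends at `C=C/N=C/c1cccc(C#N)c1`.

By bond order is meant the Wiberg bond order in the IAO basis, at B3LYP-D3(BJ)/def2-SVP. What length does C4-C7 have at each transition state, what share of its change in bond order has it made there, and how high is each barrier?

Take the Z-imine path. The optimised structure shows C4-C7 at 2.16 Å at the Z-imine transition state, and there C4-C7 has made 47% of its change in bond order. Now the E-imine path. Its optimised structure shows C4-C7 at 2.10 Å at the E-imine transition state, and there C4-C7 has made 44% of its change in bond order. As for the place of these saddle points along the way, the transition state is central in both paths.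

Now the energies: unless something else is named, an energy here is an electronic energy at ωB97M-V/def2-TZVP on geometries from B3LYP-D3(BJ)/def2-SVP in the gas phase, and a barrier is counted from the reactant at its lowest located minimum. How high does each path reach from the common start?

From the E-imine path to the Z-imine path the barrier in electronic energy above the reactant at its lowest located minimum at ωB97M-V/def2-TZVP//B3LYP-D3(BJ)/def2-SVP in the gas phase goes up by 8.9 kcal/mol, from 30.5 kcal/mol to 39.4 kcal/mol. The E-imine path is favoured over the Z-imine path, of the paths computed. Beside this stands a second comparison of the two paths: the barrier in electronic energy above the reactant at its lowest located minimum at B3LYP-D3(BJ)/def2-SVP in the gas phase on the Z-imine path, 34.8 kcal/mol, is higher than that on the E-imine path, 26.6 kcal/mol.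

Where do the two products lie relative to the reactant? The reaction energy in electronic energy between the separate, relaxed molecules of the two sides at ωB97M-V/def2-TZVP//B3LYP-D3(BJ)/def2-SVP in the gas phase on the E-imine path, -8.5 kcal/mol, is lower than that on the Z-imine path, -2.0 kcal/mol.

What sets the two transition states apart? Take the bond order of the breaking bond. The share of its change in bond order that C4-C7 has made at the E-imine transition state, 44%, and that at the Z-imine transition state, 47%, are about the same. And the length of that bond? C4-C7 at the E-imine transition state, 2.10 Å, is shorter than that bond at the Z-imine transition state, 2.16 Å.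

Does the C4-C7 distance at the transition state go along with the barrier in this pair?

In this pair the lower barrier in electronic energy above the reactant at its lowest located minimum at ωB97M-V/def2-TZVP//B3LYP-D3(BJ)/def2-SVP in the gas phase goes with the shorter C4-C7 distance at the transition state.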